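Seeing `CC(C)[N:7]=[N+:6]=[N-:9].O=[N+]([O-])[C:8]1=[CH:5]CCC1>>CC(C)[N:7]1[N:6]=[N:9][C@H:5]2CCC[C@@:8]12[N+](=O)[O-]`, the forecaster thought first of the nitro group on C8. Before we follow that thought, let us read the board together. The step drawn here, read from left to right, is a 1,3-dipolar cycloaddition of an azide to an alkene. To fix the names, partner A is `CC(C)[N:7]=[N+:6]=[N-:9]`, which bears N6, N7 and N9, and partner B is `O=[N+]([O-])[C:8]1=[CH:5]CCC1`, which bears C5 and C8. The isopropyl group stands on N7, N6 sits in the middle of the azide chain, and N9 is its free terminus. In the five-membered carbon ring, C8 carries the nitro group and C5 carries one hydrogen. Two bonds form, N7-C8 and N9-C5, so a new ring of five atoms closes onto the carbon ring.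

Now back to the forecaster's line of thought. The forecaster reasoned that the nitro group would pull electron density strongly out of the alkene. It reasoned that C5, the carbon beta to the nitro group, would be the electrophilic end, open to the terminal N9, but it mistook N9 for the nucleophilic end, which in an azide is the substituted nitrogen, here N7. The forecaster judged the electronic demands of the two molecules to be well matched. Alkyl azides should still be sluggish, though, and a cyclic, trisubstituted alkene should add to the cost. The isopropyl group on N7 should push the barrier up as well. The forecaster also expected the loss of entropy to weigh on the free energy.

For the geometry, the forecaster expected one concerted but asynchronous event. N9-C5 should be the more advanced bond, joining what the forecaster took for the nucleophilic nitrogen to the electrophilic carbon. The forecaster expected N7-C8 to be the longer bond at the transition state, with the isopropyl-bearing nitrogen at one end and the nitro-bearing carbon at the other. The forecaster pictured the transition state as central, with both bonds still short of their final lengths.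

Let us turn to the optimised structure. The path has a single stage, and the saddle point has a single imaginary frequency of 399i cm-1.

Take the bond at the nitro-bearing carbon, where the calculation places N7-C8 at 2.15 Å at the transition state. The forecast of 2.35 Å for N7-C8 turned out 0.20 Å too long. At the other end of the azide, the saddle point carries N9-C5 at 2.04 Å. The forecast of 2.05 Å for N9-C5 turned out 0.01 Å too long, which counts as a hit. For scale, we can write beside these N7-C8 at 1.44 Å at the product end of the path and N9-C5 at 1.48 Å.

Lengths alone leave us wanting a second yardstick, so we add one: by bond order is meant the Wiberg bond order in the IAO basis, by charge the IAO charge, at B3LYP-D3(BJ)/def2-SVP. The two new contacts show a bond order of 0.30 for N7-C8 at the transition state and a bond order of 0.41 for N9-C5. Along the azide chain we read a bond order of 1.46 for N7-N6 and a bond order of 2.05 for N6-N9. The old alkene link stands at a bond order of 1.41 for C8-C5. Measured against the whole journey, N7-C8 has made 30% of its change in bond order, and N9-C5 has made 42% of its change in bond order. On average the two forming bonds stand at 36% of their change in bond order. The blind forecast that the transition state would be central does not hold: this is an early transition state.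

What about the frontier orbitals? On the board we can set down the HOMO of partner A at -6.9 eV at B3LYP-D3(BJ)/def2-SVP and the LUMO of partner B at -2.4 eV at B3LYP-D3(BJ)/def2-SVP. The gap from the HOMO of partner A to the LUMO of partner B at B3LYP-D3(BJ)/def2-SVP, 4.5 eV, is smaller than the gap from the HOMO of partner B to the LUMO of partner A at B3LYP-D3(BJ)/def2-SVP, 7.0 eV.

Energies come next, and we fix our terms: the setting, unless another is named: free energy (low modes after Grimme, 1 M), ωB97M-V/def2-TZVP//B3LYP-D3(BJ)/def2-SVP, the gas phase, with a barrier measured from the separated molecules. Bending the two molecules into their saddle-point shapes has a price, and the electronic distortion energy of partner B at B3LYP-D3(BJ)/def2-SVP in the gas phase, 8.7 kcal/mol, is smaller than that of partner A, 22.8 kcal/mol. Against that price we write an electronic interaction energy of -23.8 kcal/mol between the two distorted partners at the transition state at B3LYP-D3(BJ)/def2-SVP in the gas phase.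

For the step as a whole, the calculation arrives at a reaction energy that comes to -18.0 kcal/mol between the separate, relaxed molecules of the two sides, in free energy (low modes after Grimme, 1 M) at ωB97M-V/def2-TZVP//B3LYP-D3(BJ)/def2-SVP in the gas phase. Now the climb itself, which begins on the board with a 7.8 kcal/mol barrier above the separated molecules, in electronic energy at B3LYP-D3(BJ)/def2-SVP in the gas phase. Passing to free energy, we reach a 28.5 kcal/mol barrier above the separated molecules, in free energy (low modes after Grimme, 1 M) at ωB97M-V/def2-TZVP//B3LYP-D3(BJ)/def2-SVP in the gas phase. The blind forecast of 26.0 kcal/mol for the barrier in free energy (low modes after Grimme, 1 M) above the separated molecules at ωB97M-V/def2-TZVP//B3LYP-D3(BJ)/def2-SVP in the gas phase turned out 2.5 kcal/mol too low.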